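The question is which bonds change in the step `C[C:4](O)([C-:5]=[NH2+:7])[C:3](N)=O>>C/[C:4](O)=[C:5](/[C:3](N)=O)[NH2:7]`, and between which labelled atoms. What changes in this step is this: a carbon-carbon bond forms, a carbon-carbon bond breaks, a carbon-carbon single bond becomes a double bond and a carbon-nitrogen double bond becomes a single bond; the class of this step holds steps that start from one molecule, taken from a public data set and computed anew, that share one pattern of such changes with it. Of a structure only the changing bonds, and which of them have an atom in common, decide on membership; 9 non-hydrogen atoms is the largest member's size.

C4 carries a methyl group, a hydroxyl group, C5 and C3, and C3 is the carbonyl carbon of a primary amide group. C5 stands next to C4, has no hydrogen and bears a formal negative charge. Its other neighbour is N7, joined to it by a double bond. N7 carries two hydrogens and a formal positive charge, so the reactant is neutral overall, with opposite formal charges on adjacent atoms. C3 is the atom that changes its partner: C3-C5 forms and C3-C4 breaks, so the amide group ends up on C5. C5-N7 drops to a single bond, and C5-C4 rises to a double bond. At the saddle point C3, C4 and C5 form a three-membered ring, and N7 lies outside it. In the product, C4 bears the methyl and hydroxyl groups at one end of the new double bond. C5 at the other end bears the amide group and N7, now an uncharged amino group.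

In this class one molecule passes through the saddle point; level, geometries and harmonic frequencies: B3LYP-D3(BJ)/def2-SVP, gas phase; both barriers count from the minimum at the reactant end of the path. Zero-point energy is what a molecule's vibrations keep at absolute zero; a barrier takes in its change from starting point to saddle point. In electronic energy the barrier is 31.4 kcal/mol, with zero-point energy 29.7 kcal/mol: this step's correction comes to -1.7 kcal/mol. Four in five of 114 counted steps of the class show a correction from -2.2 kcal/mol to -1.3 kcal/mol, median -1.7 kcal/mol; this step's correction lies inside that range. The rule to carry over: electronic barrier less 1.7 kcal/mol gives the barrier with zero-point energy, within 0.5 kcal/mol for at least four in five counted steps. On this step the rule predicts 29.7 kcal/mol, the calculation finds 29.7 kcal/mol, 0.0 kcal/mol away, inside the margin.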